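`FC(F)[C:4]#[N+:3][S-:8].C[C:5]1=[CH:2]CCCC1=O>>C[C@@:5]12C(=O)CCC[C@@H:2]1[S:8][N:3]=[C:4]2C(F)F`

`[CH:4]#[N+:3][S-:8].C[C:5]1=[CH:2]CCCC1=O>>C[C@@:5]12C(=O)CCC[C@@H:2]1[S:8][N:3]=[CH:4]2`

One class holds both reactions shown: taken from left to right as drawn, either one is a 1,3-dipolar cycloaddition of a nitrile sulfide to an alkene.

One change separates the two drawings: C4 carries a difluoromethyl group in the difluoromethyl member and a hydrogen in the hydrogen member. The rest of the drawing reads alike for both members. Left-hand side: two molecules. One is the nitrile sulfide, a three-atom chain C4, N3, S8, with a triple bond C4-N3, a formal positive charge on N3 and a formal negative charge on S8. The other is a six-membered ring ketone whose ring double bond is C5-C2; C5 bears a methyl group and is joined to the carbonyl carbon. Right-hand side: one molecule, with no formal charges and two rings sharing C5-C2. The new ring has five atoms: C5, C4, N3, S8, C2. New bonds: C4-C5 and S8-C2. Gone: one of the three bonds of C4-N3, which drops to a double bond, and one of the two bonds of C5-C2, which drops to a single bond. The varied group sits directly on C4, an atom whose bonds change. On the left, that is the carbon end of the nitrile sulfide; on the right, it is the ring carbon that holds the new C4-C5 bond and the double bond to N3.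

A difference of 1.0 kcal/mol or less is too close to call; above that, the lower reaction energy is the more negative or less positive one; a reaction energy is, for both members, the difference between the separate, relaxed molecules of the two sides, left-hand side subtracted from right-hand side; reactants and products keep their gas-phase structures, and the solvent model is applied to these in a single-point calculation; the level B3LYP-D3(BJ)/def2-SVP and electronic energy are common to the four reaction energies.

The reaction energies in the gas phase are -46.8 kcal/mol (the difluoromethyl member) and -39.5 kcal/mol (the hydrogen member); the difference comes to 7.3 kcal/mol, and the lower value belongs to the difluoromethyl member.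

In a conductor-like polarizable continuum model of toluene the difluoromethyl member shows a reaction energy of -45.8 kcal/mol, the hydrogen member one of -38.2 kcal/mol; the difluoromethyl member's reaction energy is the lower of the two, by 7.6 kcal/mol.

On paper, the hydrogen member's reaction forwards and the difluoromethyl member's backwards add up to an exchange, whose energy is the hydrogen member's reaction energy less the difluoromethyl member's.

As the medium changes, the difluoromethyl member's reaction energy shifts by +1.0 kcal/mol, the hydrogen member's by +1.3 kcal/mol; the difference between the two changes by 0.3 kcal/mol, from +7.3 kcal/mol to +7.6 kcal/mol.

Within the class (1,131 counted pairs from 621 reactions), the median shift of a reaction energy is 1.4 kcal/mol in size, the median change of a difference 0.4 kcal/mol; eight in ten differences change by 0.8 kcal/mol or less; of 879 pairs with a lower member in the gas phase, that member is still the lower in the conductor-like model of toluene in 854, the other one in 1, and the call is too close in 24; this pair is part of that count.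

For one more pair from the class, carry the difference in the gas phase over unchanged; eight times out of ten the difference in the conductor-like model of toluene lies within 0.8 kcal/mol of that; of the 879 ranked pairs the ranking survives in 854; the 0.4 kcal/mol of a difference compares with 1.4 kcal/mol for a reaction energy on its own: at least double; the counts compare one setting with the other and give no verdict on the continuum model.

This pair: a change of 0.3 kcal/mol in the difference, within the 0.8 kcal/mol that covers eight pairs in ten; the difluoromethyl member stays the lower member, in the gas phase and in the conductor-like model of toluene.

How often such an estimate holds was counted on some computed cases of the class; for further cases it may hold less often.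

The gas-phase reaction energies are better taken from ωB97M-V/def2-TZVP, which on the same geometries gives -54.2 kcal/mol for the difluoromethyl member and -47.4 kcal/mol for the hydrogen member.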